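I read the step as drawn: `[CH2:9]=[CH:4]COc1[c:1]c(c(cc1)O)-c1[nH]c2c(c(=O)n(CCC)c(n2CCC)=O)n1>>C(CC)n1c(n(CCC)c2[nH]c(-c3c(O)ccc4OC[C@@H:4]([c:1]34)[CH2:9])nc2c1=O)=O`. C1 is an aromatic ring carbon with an open valence and no hydrogen on it. One ring neighbour of C1 carries the oxygen of the allyl ether. The other ring neighbour carries the fused heterocycle with its two propyl groups. A hydroxyl group stands on the ring carbon next to that one. The ether oxygen links through a methylene group to C4, the inner alkene carbon. C4 is double-bonded to C9, the terminal methylene.

Now the bonds. C4-C1 forms. I see no bond that breaks. C9-C4 becomes a single bond. In the product, C9 carries the open valence on a methylene end. In kind, the step is a five-membered ring closure by an aryl radical on an allyl group.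

Next, the geometry. I need a reference for the double bond, and I take a C9-C4 distance of 1.33 Å in the path's first minimum. How close are C4 and C1 in the transition structure? How much has the alkene bond stretched there? The calculation returns a C4-C1 length of 2.26 Å at the saddle point and a C9-C4 distance of 1.35 Å at the saddle. I note both numbers and move on. Then come a C4-C1 distance of 1.52 Å at the product end and a C9-C4 distance of 1.49 Å at the path's product end.

Now I turn to energy. For this step, gas-phase electronic energy is meant, counted from the path's first minimum. The origin of the energies and coordinates is the neural network potential OrbMol v2. How high is the climb? This step carries a 2.1 kcal/mol barrier. Where does it finish? The calculation arrives at a reaction energy that comes to -31.2 kcal/mol from start to end of the path. The path was traced from a single initial conformer. The potential imitates ωB97M-V with def2-TZVPD.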